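What separates the two four-centre channels open to `C=CC` and `O=C(O)N(O)O`, and how high is the barrier of each?

In `C=[CH:8]C` the reacting atom C8 is the internal alkene carbon, and it carries the methyl group and H8. In `O=[C:2](O)[N:1](O)O` the reacting atom C2 bears a carbonyl oxygen and a hydroxyl group, and its neighbour N1 bears two hydroxyl groups. Both channels break C8-H8 and N1-C2, and they part over what forms from the four atoms involved.

Channel 1 is drawn as `C=[CH:8]C.O=[C:2](O)[N:1](O)O>>C=[C:8](C)[N:1](O)O.O=[CH:2]O`. Here H8-C2 and C8-N1 form. In `C=[C:8](C)[N:1](O)O` N1 sits on C8 with its two hydroxyl groups, and in `O=[CH:2]O` the former H8 sits on C2. Channel 2 is drawn as `C=[CH:8]C.O=[C:2](O)[N:1](O)O>>C=[C:8](C)[C:2](=O)O.O[NH:1]O`. Here C8-C2 and H8-N1 form. In `C=[C:8](C)[C:2](=O)O` C2 sits on C8, and in `O[NH:1]O` the former H8 sits on N1. At the transition state of each channel the reacting atoms C8, H8, C2 and N1 form a ring of four atoms.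

The forecaster reasoned that C2 would be a poor acceptor of hydrogen in a four-centre arrangement. The forecaster thought that the forming C8-N1 bond would give little help to the transition state. The forecaster argued that N1 would receive H8 with its lone pair in the other channel. The forecaster judged that transfer of hydrogen to such an atom would be far easier than transfer to a carbonyl carbon. The forecaster expected that the new C8-C2 bond would be strong and conjugated with the alkene and the carbonyl group. The forecaster expected that channel 2 would have the lower barrier by a clear gap.

Energies are given in electronic energy at B3LYP-D3/TZVP in the gas phase, unless something else is named, and a barrier is counted from the separate reactants, each as the data set optimised it on its own. The energies are the RGD1 data set's own, at B3LYP-D3/TZVP; the set assigned each saddle point to its reaction with a trained classifier and reports no path followed from any of them at a DFT level; bond orders and charges are ours, at B3LYP-D3(BJ)/def2-SVP on the data set's geometries. The blind forecast that channel 2 would have the lower barrier holds: the barrier in electronic energy at B3LYP-D3/TZVP in the gas phase (above the separate reactants, each as the data set optimised it on its own) on channel 1, 76.7 kcal/mol, is higher than that on channel 2, 70.4 kcal/mol. In the calculation, channel 2 has the lower barrier of the two channels told here, and the barrier in electronic energy at B3LYP-D3/TZVP in the gas phase (above the separate reactants, each as the data set optimised it on its own) of channel 2 lies 6.3 kcal/mol below that of channel 1. The blind forecast of 12.0 kcal/mol for the gap by which channel 2 would lie below the other, both barriers taken in electronic energy at B3LYP-D3/TZVP in the gas phase (above the separate reactants, each as the data set optimised it on its own), came out 5.7 kcal/mol too large. The two product sides differ as well: the reaction energy in electronic energy at B3LYP-D3/TZVP in the gas phase (between the molecules of the two sides, each as the data set optimised it on its own) on channel 1, 5.5 kcal/mol, is higher than that on channel 2, -5.3 kcal/mol.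

The next question concerns the saddle points themselves, and for it by bond order is meant the Wiberg bond order in the IAO basis, by charge the IAO charge, at B3LYP-D3(BJ)/def2-SVP on the data set's geometries. For the new bonds of channel 1: H8-C2 stands at 51% of its change in bond order at the transition state of channel 1, and C8-N1 stands at 37% of its change in bond order. For the bonds that break there: C8-H8 stands at 57% of its change in bond order, and N1-C2 stands at 32% of its change in bond order. Within this one picture, C8-H8 is further along than C8-N1 at the transition state of channel 1.

Channel 2 comes next, with its new bonds: C8-C2 stands at 46% of its change in bond order at the transition state of channel 2, and H8-N1 stands at 46% of its change in bond order. For its breaking bonds: C8-H8 stands at 57% of its change in bond order, and N1-C2 stands at 50% of its change in bond order. Within this second picture, at the transition state of channel 2, C8-C2, H8-N1 and N1-C2 are about equally far along. The transition state is central in both channels.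

What sets the two saddle points apart? Take the two ends of the breaking N1-C2 bond: the charge on N1 at the transition state of channel 2, 0.01 e, is more negative than that at the transition state of channel 1, 0.14 e, and the charge on C2 at the transition state of channel 2, 0.54 e, is more positive than that at the transition state of channel 1, 0.47 e. And the bond that breaks at C8? The share of its change in bond order that C8-H8 has made at the transition state of channel 1, 57%, and that at the transition state of channel 2, 57%, are about the same. And the bond that breaks at N1? The share of its change in bond order that N1-C2 has made at the transition state of channel 1, 32%, is smaller than that at the transition state of channel 2, 50%.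

Does the barrier go along with the progress of N1-C2 at the transition state?

In this pair the lower barrier in electronic energy at B3LYP-D3/TZVP in the gas phase goes with the larger share of its change in bond order that N1-C2 has made at the transition state.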